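A forecaster's first thought on seeing the structures is a question: what does the ring on the left give up? The drawing to reason from is `COC(=O)[C:7]1=[C:5](C(F)(F)F)[CH2:6][S:1](=O)(=O)[CH2:2]1>>COC(=O)[C:7]([C:5](C(F)(F)F)=[CH2:6])=[CH2:2].O=[S:1]=O`.

As drawn, from left to right, this step is a cheletropic loss of sulfur dioxide from a 3-sulfolene to a diene.

The drawn ring has five members. S1 carries two oxygens and is joined to C2 and C6. C5 bears the trifluoromethyl group and C7 bears the ester group. Two bonds break, C6-S1 and C2-S1. C5-C7 drops to a single bond, while C6-C5 and C7-C2 rise to double bonds.

What could be said from this alone? The forecaster reasoned that both groups would withdraw electron density from the developing diene. It reasoned that this would raise the barrier slightly above that of a bare ring. The forecaster argued that the departing sulfur dioxide would carry electron density away and that the new terminal double bonds would have to form onto carbons flanked by those groups. The forecaster judged that the balance between the two breaking bonds would be disturbed only slightly, since both groups stood on the alkene carbons. C2-S1 should be marginally the longer of the two at the transition state. The forecaster reasoned that the ester would stabilise incipient radical or charge character slightly better than the trifluoromethyl group. The transition state should lie near the middle of the path in bond-breaking terms, and the forecaster judged it central.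

Each of these claims needs its own test, and the height of the climb is the obvious place to begin. To fix the terms: what follows is electronic energy at PBE0-D3(BJ)/def2-TZVP on geometries from B3LYP-D3(BJ)/def2-SVP in the gas phase wherever nothing else is named, with each barrier counted from the reactant at its lowest located minimum. For this step the calculation gives a 33.1 kcal/mol barrier in electronic energy above the reactant at its lowest located minimum at PBE0-D3(BJ)/def2-TZVP//B3LYP-D3(BJ)/def2-SVP in the gas phase. The blind forecast of 37.0 kcal/mol for the barrier in electronic energy above the reactant at its lowest located minimum at PBE0-D3(BJ)/def2-TZVP//B3LYP-D3(BJ)/def2-SVP in the gas phase lies 3.9 kcal/mol over the calculated value.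

And what does the whole step cost, once the top has been passed? The answer is a 23.6 kcal/mol reaction energy in electronic energy between the separate, relaxed molecules of the two sides at PBE0-D3(BJ)/def2-TZVP//B3LYP-D3(BJ)/def2-SVP in the gas phase.

Next comes the geometry, and here the sceptic wants each bond taken separately. What happens at the sulfur link on the side of C5? The optimised path runs from C6-S1 measuring 1.84 Å at the reactant end of the path to C6-S1 measuring 2.40 Å at the transition state. The forecast of 2.32 Å for C6-S1 is 0.08 Å shorter than the calculated value and counts as a hit.

The other link, on the side of C7, needs the same check. Its path runs from C2-S1 measuring 1.84 Å at the reactant end of the path to C2-S1 measuring 2.27 Å at the transition state. The forecast of 2.38 Å for C2-S1 is 0.11 Å longer than the calculated value and counts as a hit. Set side by side, C2-S1 at the transition state, 2.27 Å, is shorter than C6-S1, 2.40 Å. The blind forecast that C2-S1 would be the longer of the two does not hold.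

Two terms need fixing for what comes next: by bond order is meant the Wiberg bond order in the IAO basis, by charge the IAO charge, at B3LYP-D3(BJ)/def2-SVP. What still binds sulfur to carbon at the top of the climb? The structure there has a C6-S1 bond order of 0.29 at the transition state beside a C2-S1 bond order of 0.36. And what of the carbon chain? It shows a C6-C5 bond order of 1.43, a C7-C2 bond order of 1.37 and a C5-C7 bond order of 1.38.

Where does the charge go? At sulfur the calculation has S1 with a charge of 1.93 e at the reactant end of the path and then S1 with a charge of 1.53 e at the transition state. At one methylene end it has C6 with a charge of -0.45 e at the reactant end of the path and then C6 with a charge of -0.31 e at the transition state. At the other it has C2 with a charge of -0.44 e at the reactant end of the path and then C2 with a charge of -0.31 e at the transition state.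

Is the top of the climb a genuine saddle point, and what moves there? The structure has a single imaginary frequency of 311i cm-1. C6-S1 makes up 46% of the stretching of the two breaking bonds in the imaginary mode, and C2-S1 makes up 54% of the stretching of the two breaking bonds in the imaginary mode. Along the path the bonds change in one stage.

One question remains: where on the path does this structure stand? C6-S1 stands at 61% of its change in bond order at the transition state, and C2-S1 stands at 52% of its change in bond order. The two breaking bonds have made 56% of their change in bond order on average, with a synchronicity of 0.92 at the transition state. The blind forecast that the transition state would be central holds: the transition state is central. PBE0-D3(BJ)/def2-TZVP puts this step's reaction energy too high: on the same geometries ωB97M-V/def2-TZVP gives +14.4 kcal/mol.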